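Could you take me through this step, from the atoms that bond to the margin I keep on its barrier?

Gladly, and we start with the groups on the reacting atoms. The alkyne is methoxyethyne, `CO[C:3]#[CH:8]`: C3 carries a methoxy group through its oxygen, C8 is the terminal carbon and carries one hydrogen, and these two carbons share the triple bond. The borane is `C1CC1O[BH:1]OC1CC1`: B1 carries the hydrogen H1 and two cyclopropyloxy groups, each attached through its oxygen. Each of those groups is an oxygen joined to a three-membered carbon ring. The two molecules give `CO[C:3](=[CH2:8])[B:1](OC1CC1)OC1CC1`.

The step drawn here, read from left to right, is a hydroboration of an alkyne by a free monomeric borane, boron and hydrogen adding to one side over four centres.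

Now read the labels across the arrow. Two bonds form and one breaks: C3-B1 forms between boron and the carbon bearing the methoxy group, C8-H1 forms at the terminal carbon, and B1-H1 breaks, which takes H1 away from boron. C3-C8, drawn as a triple bond in the alkyne, is drawn as a double bond in the product. What is new in the product is this: C3 now bears boron beside its methoxy group, C8 is a methylene end with two hydrogens, and B1 bears a carbon where H1 stood.

The two barriers are taken from the separated molecules; one level serves throughout, B3LYP-D3(BJ)/def2-SVP, for geometries and harmonic frequencies too; free energies are for ideal gases at 1 atm each, 298.15 K; in this class two molecules meet at the saddle point.

To reach a free energy of activation the electronic barrier is corrected for zero-point energy, for thermal enthalpy and, through minus the temperature times its change, for entropy.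

This step's barrier goes from 26.7 kcal/mol in electronic energy to 39.7 kcal/mol in free energy: by +13.0 kcal/mol.

By itself the entropy term is +13.3 kcal/mol: two molecules that moved freely are one unit at the saddle point, and that motion is now vibration.

76 of this class's steps give a median correction of +13.5 kcal/mol; their middle four fifths span +10.9 kcal/mol to +14.5 kcal/mol; the step told here lies inside that range.

For a further step of the class: its electronic barrier plus 13.5 kcal/mol, margin 2.6 kcal/mol: enough in at least four of five counted steps.

On this step the rule predicts 40.2 kcal/mol, the calculation finds 39.7 kcal/mol, 0.5 kcal/mol away, inside the margin.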